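`CO[B:3](OC)[C@@H:2]1[CH:1]=[CH:7][CH:5]=[C:9]1OC`

What barrier does this step have, and what allowance does a next step of its class need? As drawn, a hydrogen and a boryl group, with boron B3 carrying two methoxy groups, sit on C2, and a methoxy group sits on the adjacent C9: `CO[B:3](OC)[C@@H:2]1[CH:1]=[CH:7][CH:5]=[C:9]1OC>>CO[B:3](OC)[C:9]1(OC)[CH:2]=[CH:1][CH:7]=[CH:5]1`. The step drawn here, read from left to right, is a [1,5]-sigmatropic shift of a boryl group around a cyclopentadiene ring. The reactant has a five-membered carbon ring made up of C2, C1, C7, C5 and C9. C2 is its saturated ring atom. C9 is doubly bonded to C5, C1 is doubly bonded to C7, and C7 and C5 are joined by a single bond. In the step, B3-C2 breaks and B3-C9 forms. C9-C5 drops to a single bond, and C7-C1 drops to a single bond. C2-C1 rises to a double bond, and C5-C7 rises to a double bond. In the product `CO[B:3](OC)[C:9]1(OC)[CH:2]=[CH:1][CH:7]=[CH:5]1`, C9 is the saturated ring atom, bearing B3 and the methoxy group, and C2 bears its hydrogen. Counted from the reactant at its lowest located minimum: electronic energies, gas phase, geometries from B3LYP-D3(BJ)/def2-SVP throughout. The barrier of this step: 24.5 kcal/mol at M06-2X/def2-TZVP; 25.3 kcal/mol at ωB97M-V/def2-TZVP; the move, +0.8 kcal/mol. In its class, 92 steps computed alike, the same change comes to +0.9 kcal/mol in the median and to between +0.1 kcal/mol and +1.4 kcal/mol in eight of ten: this step lies inside that span. For a next step of this class computed alike, add the class's median to its barrier at M06-2X/def2-TZVP and allow 0.8 kcal/mol either way for the barrier at ωB97M-V/def2-TZVP: eight of ten or more of the counted steps lay inside. If nothing is added, this step's barrier at M06-2X/def2-TZVP is 0.8 kcal/mol off the one at ωB97M-V/def2-TZVP; the median puts the sum at 25.4 kcal/mol, a distance of 0.1 kcal/mol: within the allowance. The 92 steps counted include this step.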